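`FC(F)[CH2:4][OH:1].COC(=O)OC[C:7](C)=[O:6]`

Read the left-hand side of the drawing. C4 carries the hydroxyl oxygen O1 with its hydrogen H1, the hydrogen H4 and a difluoromethyl group. C7 is a ketone carbon, double-bonded to O6, with a methyl group on one side. On its other side sits a methylene that leads through oxygen to a carbonate ester group. The reaction as drawn is `FC(F)[CH2:4][OH:1].COC(=O)OC[C:7](C)=[O:6]>>FC(F)[CH:4]=[O:1].COC(=O)OC[C@H:7](C)[OH:6]`. As drawn, from left to right, this step is an uncatalysed transfer of two hydrogens from an alcohol to a carbonyl group.

Two bonds form, H4-C7 and H1-O6, and two break, H4-C4 and O1-H1. In the drawing C4-O1 rises to a double bond and C7-O6 drops to a single bond. C4 ends up as an aldehyde carbon, and C7 ends up carrying the former H4 and the hydroxyl group O6-H1.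

The forecaster reasoned that the difluoromethyl group would make C4 a reluctant source of H4. It reasoned that the shift of H4 between two carbons should carry a heavy cost with no acid, base or metal present. The forecaster thought that H1 would pass between two oxygens more easily than H4 between two carbons. It expected O1-H1 to change before H4-C7 along the path. The forecaster pictured two stages through one transition state, with proton motion first and hydride motion second. The forecaster concluded that a small overall energy change should put that transition state near the middle of the path.

Now to the calculation. What follows is electronic energy at B3LYP-D3(BJ)/def2-SVP in the gas phase, with each barrier counted from the complex of the two partners, wherever nothing else is named. By bond order is meant the Wiberg bond order in the IAO basis.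

Look at H4 and H1 against their four neighbours C4, C7, O1 and O6: at 5% of the stretch of the path in which the bonds change, the electronic energy at B3LYP-D3(BJ)/def2-SVP in the gas phase is 16.0 kcal/mol above the complex of the two partners, with H4-C7 at 1.84 Å (bond order 0.06), H1-O6 at 1.58 Å (0.13), H4-C4 at 1.10 Å (0.87), O1-H1 at 0.98 Å (0.74).

Where does the transition state lie? The transition state comes at 40% of the stretch of the path in which the bonds change. The calculation gives a 40.8 kcal/mol barrier in electronic energy above the complex of the two partners at ωB97M-V/def2-TZVP//B3LYP-D3(BJ)/def2-SVP in the gas phase. The path itself carries a 36.0 kcal/mol barrier in electronic energy above the complex of the two partners at B3LYP-D3(BJ)/def2-SVP in the gas phase. The blind forecast of 41.0 kcal/mol for the barrier in electronic energy above the complex of the two partners at B3LYP-D3(BJ)/def2-SVP in the gas phase lies 5.0 kcal/mol over the calculated value. On the position of that saddle point, the blind forecast that the transition state would be central holds: early or late is judged here by the bond orders: on average the four forming and breaking bonds have come 51% of their way at the transition state (early under 40%, late over 60%), which makes it central; the place on the way, in per cent of the stretch, is a second measure.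

Do H1-O6 and H4-C7 change together? Along the path H1-O6 and H4-C7 change together. Turning to O1-H1 and H4-C7, the blind forecast that O1-H1 would change before H4-C7 along the path stays open: the calculation does not settle it. The forecast that the path would run in two stages does not hold: the path has a single stage.

Follow H4 to C7 and H1 to O6: at 97% of the stretch of the path in which the bonds change, the electronic energy at B3LYP-D3(BJ)/def2-SVP in the gas phase is 20.3 kcal/mol above the complex of the two partners, with H4-C7 at 1.11 Å (bond order 0.87), H1-O6 at 0.97 Å (0.80), H4-C4 at 1.87 Å (0.06), O1-H1 at 1.80 Å (0.07). The path goes on beyond the point at 97% of that stretch: the energy there is still 8.5 kcal/mol above the minimum at the product end of the path. The step has a reaction energy that comes to 11.8 kcal/mol in electronic energy between the minima at the two ends of the path at B3LYP-D3(BJ)/def2-SVP in the gas phase. At this level, and between those minima, the step is further uphill than the small overall energy change that the forecaster expected.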